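The structures on the table are these: `c1cc(Nn2c([CH:5]=[O:6])ccc2)ccn1.C1CC[N:8](/[CH:3]=[CH:4]/C)[C@@H]1C(=O)[OH:2]>>n1ccc(cc1)Nn1c(ccc1)[C@@H:5]([C@H:4](/[CH:3]=[N+:8]1/CCC[C@H]1C([O-:2])=O)C)[OH:6]`. The forecaster thought that C4 of the enamine should attack the aldehyde carbon C5 while the acid on the pyrrolidine ring hands H2 to O6. It pictured a compact ring of atoms, with the acid acting as an internal general acid. The forecaster reasoned that N8 should push electrons through the alkene and become an iminium centre. The forecaster argued that in the gas phase neither a bare alkoxide nor separated charges would be affordable. Proton transfer should therefore accompany carbon-carbon bond formation. The forecaster judged the aldehyde somewhat deactivated because the pyrrole ring should donate into the carbonyl group. The forecaster assumed that a weak contact between the acid and the carbonyl oxygen would lower the energy of the reactants and would partly remain at the saddle point. The forecaster reasoned that charge separation would be poorly supported in the gas phase, and that close contact between the iminium and carboxylate parts would offset this. From these points the forecaster inferred a figure for the barrier. For the proton, the forecaster reasoned that O6 would become strongly basic as C4-C5 forms, and that the carboxylate would be a much weaker base. It expected H2 to be shared between the two oxygens and to sit slightly closer to O2, with proton transfer behind carbon-carbon bond formation.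

The change drawn is an addition of a proline enamine to an aldehyde. As drawn, C5-C4 forms, O6-H2 forms and H2-O2 breaks, while C3-C4 becomes single, N8-C3 rises to a double bond and O6-C5 turns into a single bond.

A neural network potential named OrbMol v2 provided both energies and geometries. Numbers mean gas-phase electronic energy, measured from the complex of both partners. This step has a barrier that comes to 19.5 kcal/mol. The blind guess of 11.0 kcal/mol for the barrier came out 8.5 kcal/mol too low. Beside it stands a reaction energy of 2.8 kcal/mol from one end of the path to the other. The start is one located arrangement of the partners, in one conformer, which need not be the lowest.

Now the geometry around the new carbon-carbon bond. The saddle point shows C5-C4 measuring 1.95 Å at the saddle, and the product has C5-C4 of length 1.55 Å in the path's last minimum. Bond orders are Wiberg values, taken from GFN2-xTB. The same saddle point carries a bond order of 0.43 for C5-C4 at the saddle point, along with a bond order of 1.34 for C3-C4 and a bond order of 1.44 for N8-C3. At the carbonyl group the computed structure has a bond order of 1.34 for O6-C5.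

The proton comes next. Its two contacts show a bond order of 0.62 for H2-O2 and a bond order of 0.22 for O6-H2. On the acid side the reactant has H2-O2 measuring 0.98 Å at the path's start, and the saddle point has H2-O2 measuring 1.06 Å in the transition structure. The guess of 1.17 Å for H2-O2 lay 0.11 Å too long. For the bond to O6 the product has O6-H2 measuring 0.99 Å at the path's end, and the saddle point has an O6-H2 length of 1.40 Å at the saddle point. The guess of 1.27 Å for O6-H2 ended up 0.13 Å too short. The potential approximates ωB97M-V with def2-TZVPD. To match DFT on steps of this kind, the energy of the saddle point was lowered by three tenths of a kcal/mol. Electronic energies include no zero-point energy, and a hydrogen moves in this step.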